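Look at what sits on the reacting atoms in `CC/[CH:5]=[N+:9](/C)[O-:4].N#CC[C:6]#[CH:7]>>CC[C@@H:5]1[N:9](C)[O:4][C:6](CC#N)=[CH:7]1`. C5 carries an ethyl group and a hydrogen, and it is double-bonded to N9. N9 carries a methyl group and O4, with a formal positive charge on N9 and a formal negative charge on O4. On the other partner, C7 is the bare terminal carbon of the triple bond, and C6 carries the cyanomethyl group. Which bonds must change? C5-C7 and O4-C6 form, C5-N9 drops to a single bond, and C6-C7 drops to a double bond. The product ring holds five atoms: C5, N9, O4, C6 and C7.

The step drawn here, read from left to right, is a 1,3-dipolar cycloaddition of a nitrone to an alkyne.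

What would you predict from the drawing alone? The forecaster reasoned that the saturated carbon would insulate the cyano group from the triple bond, and that the group would help the reaction only slightly. It reasoned that the linear alkyne would have to bend, and it expected a barrier above that of a comparable alkene. For the overall energy, the forecaster reasoned that two pi bonds would be exchanged for two new single bonds. It expected a downhill step, and it thought the alkyne pi bond would be weak. It also thought the weak nitrogen-oxygen bond of the new ring would cost something.

So how high is the climb? Energies are given in electronic energy at ωB97M-V/def2-TZVP//B3LYP-D3(BJ)/def2-SVP in the gas phase and a barrier is counted from the separated molecules, unless something else is named. The calculation gives a barrier that comes to 10.5 kcal/mol above the separated molecules, in electronic energy at ωB97M-V/def2-TZVP//B3LYP-D3(BJ)/def2-SVP in the gas phase. The blind forecast of 16.0 kcal/mol for the barrier in electronic energy above the separated molecules at ωB97M-V/def2-TZVP//B3LYP-D3(BJ)/def2-SVP in the gas phase proved 5.5 kcal/mol too high.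

Does that figure depend on the level? Keeping the structures of the saddle point and of the minima on both sides as B3LYP-D3(BJ)/def2-SVP gave them, the barrier in electronic energy above the separated molecules in the gas phase is 5.9 kcal/mol at B3LYP-D3(BJ)/def2-SVP, 4.9 kcal/mol at B3LYP-D3(BJ)/6-31G(d), 4.5 kcal/mol at PBE0-D3(BJ)/def2-SVP and 10.5 kcal/mol at ωB97M-V/def2-TZVP. Now change the basis set alone. Going from B3LYP-D3(BJ)/def2-SVP to B3LYP-D3(BJ)/6-31G(d)//B3LYP-D3(BJ)/def2-SVP, in electronic energy in the gas phase, moves the barrier, counted from the separated molecules, by 1.0 kcal/mol: the two values count as about the same. Next, change the functional alone. Going from B3LYP-D3(BJ)/def2-SVP to PBE0-D3(BJ)/def2-SVP//B3LYP-D3(BJ)/def2-SVP, in electronic energy in the gas phase, lowers the barrier, counted from the separated molecules, by 1.4 kcal/mol.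

What about the medium? Start with toluene. At B3LYP-D3(BJ)/def2-SVP, in electronic energy, a conductor-like polarizable continuum model of toluene in place of the gas phase raises the barrier, counted from the separated molecules, by 2.4 kcal/mol. You can look at that a second way. At B3LYP-D3(BJ)/def2-SVP, in electronic energy, the SMD (solvation model based on density) continuum model of toluene in place of the gas phase raises the barrier, counted from the separated molecules, by 2.1 kcal/mol. Now take acetonitrile. At B3LYP-D3(BJ)/def2-SVP, in electronic energy, a conductor-like polarizable continuum model of acetonitrile in place of the gas phase raises the barrier, counted from the separated molecules, by 4.4 kcal/mol. Again, a second model is available. At B3LYP-D3(BJ)/def2-SVP, in electronic energy, the SMD (solvation model based on density) continuum model of acetonitrile in place of the gas phase raises the barrier, counted from the separated molecules, by 3.8 kcal/mol.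

Where does the step lead? The path has a reaction energy that comes to -41.2 kcal/mol between the minima at the two ends of the path, in electronic energy at B3LYP-D3(BJ)/def2-SVP in the gas phase. It also has a reaction energy that comes to -44.8 kcal/mol between the minima at the two ends of the path, in electronic energy at ωB97M-V/def2-TZVP//B3LYP-D3(BJ)/def2-SVP in the gas phase. The step shows a reaction energy that comes to -53.9 kcal/mol between the separate, relaxed molecules of the two sides, in electronic energy at ωB97M-V/def2-TZVP//B3LYP-D3(BJ)/def2-SVP in the gas phase. The blind forecast of -36.0 kcal/mol for the reaction energy in electronic energy between the separate, relaxed molecules of the two sides at ωB97M-V/def2-TZVP//B3LYP-D3(BJ)/def2-SVP in the gas phase proved 17.9 kcal/mol too high.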